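`CCOC(=O)[C@H:1]1[CH:5]=[N:7][CH2:3]1`

How far does the barrier for opening this four-membered ring move when the group on C1 is exchanged?

Let us begin with the drawings, before any energy. The ethoxycarbonyl member is `CCOC(=O)[C@H:1]1[CH:5]=[N:7][CH2:3]1` and the other member is `[CH:5]1=[N:7][CH2:3][C@H:1]1C1OCCO1`. Each is a four-membered ring. The ring atoms are C1, C5, N7 and C3, and C5 and N7 share a double bond. The one group that varies stands on C1, an atom whose bond to C3 breaks in this step. In one member C1 carries the carbonyl carbon of the ester group; in the other it carries a saturated ring carbon bearing two oxygen atoms. The reaction, drawn for the ethoxycarbonyl member, is `CCOC(=O)[C@H:1]1[CH:5]=[N:7][CH2:3]1>>CCOC(=O)/[CH:1]=[CH:5]\[N:7]=[CH2:3]`. C1-C3 breaks. C1-C5 rises to a double bond, N7-C3 rises to a double bond, and C5-N7 drops to a single bond. That gives an open chain.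

The forecaster reasoned that the carbonyl of the ester group could overlap with the orbital developing at C1 as the ring opens. It thought that the saturated carbon of the other group could offer no such conjugation. The forecaster expected the ethoxycarbonyl member to have the lower barrier. It also guessed a size for the gap, reasoning that the conjugation would be only partly developed at the transition state.

The level is ωB97M-V/def2-TZVP//B3LYP-D3(BJ)/def2-SVP in the gas phase and the energies are given in electronic energy, unless something else is named; a barrier is counted from the reactant at its lowest located minimum. On the direction of the effect, the blind forecast that the ethoxycarbonyl member would have the lower barrier holds: the barrier in electronic energy above the reactant at its lowest located minimum at ωB97M-V/def2-TZVP//B3LYP-D3(BJ)/def2-SVP in the gas phase for the 1,3-dioxolan-2-yl member, 37.5 kcal/mol, is higher than that for the ethoxycarbonyl member, 35.9 kcal/mol. The blind forecast of 3.0 kcal/mol for the gap by which the ethoxycarbonyl member would lie below the other, both barriers taken in electronic energy above the reactant at its lowest located minimum at ωB97M-V/def2-TZVP//B3LYP-D3(BJ)/def2-SVP in the gas phase, came out 1.4 kcal/mol too large, which counts as a hit. Set side by side, the barrier in electronic energy above the reactant at its lowest located minimum at ωB97M-V/def2-TZVP//B3LYP-D3(BJ)/def2-SVP in the gas phase of the 1,3-dioxolan-2-yl member lies 1.6 kcal/mol above that of the ethoxycarbonyl member.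

Now let us look at the two transition states. The group stands on C1. The bond to ask about is C1-C3. To follow it we need a measure: by bond order is meant the Wiberg bond order in the IAO basis, at B3LYP-D3(BJ)/def2-SVP. How long is C1-C3 at each saddle point, and how far has its bond order moved? The two members are about the same in the C1-C3 distance and the share of its change in bond order that C1-C3 has made, all at the transition state. Looking along the whole path, the transition state is central in both members.

Next come the open chains `C=N/C=C\C(=O)OCC` and `C=N/C=C\C1OCCO1`, where the step ends: the reaction energy in electronic energy between the separate, relaxed molecules of the two sides at ωB97M-V/def2-TZVP//B3LYP-D3(BJ)/def2-SVP in the gas phase for the ethoxycarbonyl member, -4.1 kcal/mol, is lower than that for the 1,3-dioxolan-2-yl member, -2.4 kcal/mol. For comparison, the barrier in electronic energy above the reactant at its lowest located minimum at B3LYP-D3(BJ)/def2-SVP in the gas phase for the ethoxycarbonyl member, 31.6 kcal/mol, is lower than that for the 1,3-dioxolan-2-yl member, 35.5 kcal/mol.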